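The forecaster began with the structures alone. It saw the drawing, the bonds that change, the level and the medium. It saw no energy, no length, no bond order and no charge from the calculation. The drawing is this: `C[C@@:4]12[CH:2]=[CH:7][C@@H:3]([O:9][C:8]1=O)[CH:11]=[C:1]2C(F)(F)F>>C[c:4]1[cH:2][cH:7][cH:3][cH:11][c:1]1C(F)(F)F.O=[C:8]=[O:9]`.

What stands in that drawing? The reactant holds a ring of six carbons. Its atoms run C4, C2, C7, C3, C11, C1, and the drawn double bonds of the ring are C2-C7 and C1-C11. A bridge of two atoms, the carbonyl carbon C8 and the ring oxygen O9, links C4 to C3. C4 bears a methyl group and C1 bears the trifluoromethyl group, while C3 carries one hydrogen. The bonds C4-C8 and C3-O9 break, the bridge leaves as carbon dioxide, and the six ring carbons end up as a benzene ring.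

The step drawn here, read from left to right, is a retro-Diels-Alder loss of carbon dioxide from the bicyclic adduct of a 2-pyrone and an alkyne.

What did the forecaster make of this? It reasoned that the step should run strongly downhill, since a stable small molecule would leave and a benzene ring would remain. From that driving force it inferred a figure for the barrier. It also judged that the transition state should be central. The two breaking bonds were expected to differ. The forecaster reasoned that C3-O9 should be helped by allylic delocalisation at C3. It thought that a carbon-carbon bond to a carbonyl carbon should be intrinsically stiffer. Both bonds should stand stretched beyond their equilibrium lengths at the transition state, and each should still be unbroken.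

How long is C4-C8 at the saddle point? The computed path has C4-C8 measuring 1.56 Å at the reactant end of the path and C4-C8 measuring 1.80 Å at the transition state. The forecast of 2.20 Å for C4-C8 came out 0.40 Å too long.

And the bond from C3 to the ring oxygen? The same path has C3-O9 measuring 1.46 Å at the reactant end of the path and C3-O9 measuring 1.89 Å at the transition state. The forecast of 2.15 Å for C3-O9 came out 0.26 Å too long.

How far have the two bonds come at that point? Bond orders are Wiberg bond orders in the IAO basis and charges are IAO charges, at B3LYP-D3(BJ)/def2-SVP. The saddle point shows a C4-C8 bond order of 0.60 at the transition state and a C3-O9 bond order of 0.47. C4-C8 has made 32% of its change in bond order, and C3-O9 has made 48% of its change in bond order. On average the two breaking bonds stand at 40% of their change in bond order. The blind forecast that the transition state would be central does not hold: the transition state is early.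

Which of the two stands further on? C3-O9 is further along than C4-C8 at the transition state, and the calculation gives a synchronicity of 0.81 at the transition state. Along the path the bonds change in one stage.

What happens in the ring and in the bridge meanwhile? The two drawn double bonds show a C2-C7 bond order of 1.71 at the transition state and a C1-C11 bond order of 1.68. The ring bonds at C4 show a C4-C2 bond order of 1.10 and a C4-C1 bond order of 1.07, and those at C3 show a C7-C3 bond order of 1.17 and a C3-C11 bond order of 1.15. Inside the bridge, the optimised structure has an O9-C8 bond order of 1.41.

Where does the charge of the bridge stand? The oxygen appears as O9 with a charge of -0.33 e at the reactant end of the path and O9 with a charge of -0.38 e at the transition state. Its carbon neighbour appears as C8 with a charge of 0.51 e at the reactant end of the path and C8 with a charge of 0.52 e at the transition state.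

That leaves the energies. Unless something else is named, an energy here is an electronic energy at PBE0-D3(BJ)/def2-TZVP on geometries from B3LYP-D3(BJ)/def2-SVP in the gas phase, and a barrier is counted from the reactant at its lowest located minimum. The step as a whole carries a reaction energy of -45.9 kcal/mol in electronic energy between the separate, relaxed molecules of the two sides at PBE0-D3(BJ)/def2-TZVP//B3LYP-D3(BJ)/def2-SVP in the gas phase.

How high is the climb to the saddle point? The calculation finds a barrier in electronic energy above the reactant at its lowest located minimum at PBE0-D3(BJ)/def2-TZVP//B3LYP-D3(BJ)/def2-SVP in the gas phase that comes to 17.5 kcal/mol. The blind forecast of 27.0 kcal/mol for the barrier in electronic energy above the reactant at its lowest located minimum at PBE0-D3(BJ)/def2-TZVP//B3LYP-D3(BJ)/def2-SVP in the gas phase came out 9.5 kcal/mol too high.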